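The ring in which the bonds change holds five atoms, and the labels in `[N-:3]=[N+:5]=[O:7].C[C:6](C)=[CH:2]C1CC1>>C[C:6]1(C)[N:3]=[N:5][O:7][C@H:2]1C1CC1` name them: N3, N5 and O7 of the one molecule, C2 and C6 of the other. The step drawn here, read from left to right, is a 1,3-dipolar cycloaddition of nitrous oxide to an alkene. A careful reader takes nothing on trust and starts with the atoms themselves. In `[N-:3]=[N+:5]=[O:7]` the chain runs N3, N5, O7, with the formal negative charge on N3 and the formal positive charge on N5. In `C[C:6](C)=[CH:2]C1CC1` C2 and C6 share the double bond; C6 carries two methyl groups, and C2 carries one hydrogen and the cyclopropyl group. The drawing joins O7 to C2 and N3 to C6: two bonds form, O7-C2 and N3-C6. C2-C6 drops to a single bond, and O7-N5 drops to a single bond. The product is a ring of five members, with both methyl groups on C6 and the cyclopropyl group on C2. The structures settle the connections; heights and distances have to come from the calculation.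

Unless the sentence names something else, read every energy as electronic energy at B3LYP-D3(BJ)/def2-SVP in the gas phase and every barrier as measured from the complex of the two partners. Bond orders are Wiberg bond orders in the IAO basis.

Take the two pairs of atoms that the drawing joins. How far apart do O7 and C2, and N3 and C6, stand near the start of the stretch in which the bonds change? In the calculation, at 4% of the stretch of the path in which the bonds change, the electronic energy at B3LYP-D3(BJ)/def2-SVP in the gas phase is 17.5 kcal/mol above the complex of the two partners, with O7-C2 at 2.46 Å (bond order 0.05), N3-C6 at 2.42 Å (0.07).

Now the saddle point itself, the one place on the path that every further claim leans on. Where does the transition state lie? According to the calculation, the transition state lies at 42% of the stretch of the path in which the bonds change. That is a place on the path. What of the bonds themselves: where do O7-C2 and N3-C6 stand at the transition state? At the transition state the two forming bonds stand, on average, at 39% of their change in bond order; under 40% counts as early and over 60% as late, so it is early; the per cent of the stretch measures something else, the place on the way.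

How high is that saddle point? The calculation puts it behind a 28.3 kcal/mol barrier in electronic energy above the complex of the two partners at B3LYP-D3(BJ)/def2-SVP in the gas phase. Right beside it stands a 32.4 kcal/mol barrier in electronic energy above the complex of the two partners at ωB97M-V/def2-TZVP//B3LYP-D3(BJ)/def2-SVP in the gas phase.

Along the path the bonds change in one stage.

Now the other side of the saddle point, with the same two labels in view. What lengths and orders have O7-C2 and N3-C6 reached on that side? On the computed path, at 75% of the stretch of the path in which the bonds change, the electronic energy at B3LYP-D3(BJ)/def2-SVP in the gas phase is 16.4 kcal/mol above the complex of the two partners, with O7-C2 at 1.84 Å (bond order 0.63), N3-C6 at 1.67 Å (0.80). The path goes on beyond the point at 75% of that stretch: the energy there is still 19.8 kcal/mol above the minimum at the product end of the path. For the step as a whole, the calculation gives a reaction energy that comes to -3.4 kcal/mol in electronic energy between the minima at the two ends of the path at B3LYP-D3(BJ)/def2-SVP in the gas phase. B3LYP-D3(BJ)/def2-SVP puts this step's reaction energy too high: on the same geometries ωB97M-V/def2-TZVP gives -10.7 kcal/mol.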